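What happens to this molecule along its reaction path, and how high is the climb?

Start with the drawing and go through it atom by atom: `CCO[C@H:8]1[C:2](=O)[C:9](C)=[C:1]1C>>CCO/[CH:8]=[C:1](\C)[C:9](C)=[C:2]=O`. On the left stands a four-membered ring. C8 carries the ethoxy group and one hydrogen. Its neighbour C2 is the carbonyl carbon, with its oxygen outside the ring. Next along comes C9, which bears a methyl group. C9 is joined by the ring double bond to C1, which bears the other methyl group and links back to C8. So the ethoxy group and the carbonyl oxygen sit on the two ends of one ring bond, and the methyl groups sit on the other two ring atoms.

Now the right-hand side. Every atom from the left reappears there, and nothing joins or leaves. Read the chain from the ethoxy end: C8, C1, C9, C2 and then the oxygen. Hold that chain against the ring and you find four bonds that change. C2-C8 breaks. C1-C8 rises to a double bond. C2-C9 rises to a double bond, which leaves C2 with double bonds on both sides. C9-C1 drops to a single bond.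

As drawn, from left to right, this step is an electrocyclic ring opening of a cyclobutenone to a vinylketene.

What would one say from here with no calculation at hand? The forecaster reasoned that all these changes would belong to one concerted event with a single transition state. It thought the ethoxy lone pair should feed into the loosening ring bond and ease the climb. It thought the carbonyl should help as well, since the incipient ketene could accept density early. The forecaster judged that the two methyl groups would matter little for the barrier. It reasoned that the barrier should be the intrinsic cost of opening such a ring, minus this help. It argued that opening the ring should pay back energy, but that the open ketene should itself be high in energy. The forecaster concluded that the two ends should lie close in energy, and that the transition state should then stand midway.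

Now follow the path itself, and keep that chain in mind as we walk along it. Unless something else is named, an energy here is an electronic energy at B3LYP-D3(BJ)/def2-SVP in the gas phase, and a barrier is counted from the minimum at the reactant end of the path. Bond orders are Wiberg bond orders in the IAO basis and charges are IAO charges. The bond to keep your eye on is C2-C8, the one that breaks.

Take the ring bond for a start: in the calculation, at 3% of the stretch of the path in which the bonds change the electronic energy at B3LYP-D3(BJ)/def2-SVP in the gas phase is 8.7 kcal/mol above the minimum at the reactant end of the path, with C2-C8 at 1.64 Å (bond order 0.84).

Where does the transition state lie? The transition state comes at 54% of the stretch of the path in which the bonds change. And what does the ring bond look like at that place? At 54% of the stretch of the path in which the bonds change the electronic energy at B3LYP-D3(BJ)/def2-SVP in the gas phase is 24.0 kcal/mol above the minimum at the reactant end of the path, with C2-C8 at 2.11 Å (bond order 0.39). For the height of the saddle point, the calculation gives a barrier of 24.0 kcal/mol in electronic energy above the minimum at the reactant end of the path at B3LYP-D3(BJ)/def2-SVP in the gas phase, and beside it stands a barrier of 27.4 kcal/mol in electronic energy above the minimum at the reactant end of the path at ωB97M-V/def2-TZVP//B3LYP-D3(BJ)/def2-SVP in the gas phase. The blind forecast of 27.0 kcal/mol for the barrier in electronic energy above the minimum at the reactant end of the path at B3LYP-D3(BJ)/def2-SVP in the gas phase was 3.0 kcal/mol too high.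

How far along the stretch does the breaking bond reach its midway mark? C2-C8 is half changed at 50% of the stretch of the path in which the bonds change. The blind forecast that the transition state would be central holds: judged by how far the bond changes have come, the transition state is central. Turning to the shape of the reaction, the forecast that the path would run in one stage holds: along the path the bonds change in one stage.

What is left of the ring bond at the last stop we make? At 100% of the stretch of the path in which the bonds change the electronic energy at B3LYP-D3(BJ)/def2-SVP in the gas phase is 12.8 kcal/mol above the minimum at the reactant end of the path, with C2-C8 at 2.54 Å (bond order 0.08).

At 100% of that stretch the path is not yet at its end: the energy there lies 8.9 kcal/mol above the minimum at the product end of the path. The whole step carries a 3.9 kcal/mol reaction energy in electronic energy between the minima at the two ends of the path at B3LYP-D3(BJ)/def2-SVP in the gas phase. At this level the step runs further uphill than the forecast of two ends close in energy suggested.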